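In the step drawn as `CCOC/[C:3]([CH2:5]OCC)=[O+:2]/[O-:7]>>CCOC/[C:3](=[CH:5]\OCC)[O:2][OH:7]`, C3 of the carbonyl oxide carries two ethoxymethyl groups and a doubly bonded O2, which bears a positive formal charge and is joined to O7, the end oxygen with a negative formal charge. As drawn, from left to right, this step is a 1,4-shift of a hydrogen from the syn alkyl group of a carbonyl oxide to its end oxygen. The two ethoxymethyl groups of the reactant are the same group as drawn, and the labels mark the methylene carbon of one of them as C5, which carries H5, a second hydrogen and the ethoxy oxygen. The product is a vinyl hydroperoxide and also an enol ether, with no formal charge on any atom. On the product side H5-O7 is the new bond and H5-C5 is gone: H5 passes from C5 to O7. C5-C3 rises to a double bond, and C3-O2 drops to a single bond. In the product, C5 is a vinylic carbon with one hydrogen and the ethoxy oxygen, while C3 carries the other ethoxymethyl group and the hydroperoxy group, in which O2 is bonded to C3 and O7 ends in H5. Only the level of the energy changes: the geometries are those of B3LYP-D3(BJ)/def2-SVP; a reaction energy is the difference between the reactant and the product, each at its lowest located minimum; all energies are electronic energies in the gas phase. From M06-2X/def2-TZVP to ωB97M-V/def2-TZVP this step's reaction energy goes from -24.7 kcal/mol to -23.0 kcal/mol: the reaction energy shifts by +1.7 kcal/mol. Among the 62 steps counted for this class, the shift has a median of +1.7 kcal/mol, eight of ten from +1.3 kcal/mol to +2.2 kcal/mol; this step is among those counted and lies inside that span. For a further step in this class, add 1.7 kcal/mol to its reaction energy at M06-2X/def2-TZVP to estimate the one at ωB97M-V/def2-TZVP, with a margin of 0.5 kcal/mol (how far the span above reaches from its median); it is the shift's spread that the margin measures: how near either level comes to the true value is another matter. On this step -24.7 kcal/mol plus 1.7 kcal/mol gives -23.0 kcal/mol, which is the value computed at ωB97M-V/def2-TZVP to the tenth.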